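`CC[C:8](CC(F)F)([CH2:6]C)[S@:5](C)=[O:2]`

Which groups sit on the reacting atoms? C8 carries S5, C6, an ethyl group and a difluoroethyl group with both fluorines on its terminal carbon. C6 is the methylene carbon of a second ethyl group, with H6 among its hydrogens and a methyl group at its end. S5 is drawn as a stereocentre and carries a methyl group and O2, with O2 double-bonded to sulfur.

The step as drawn is `CC[C:8](CC(F)F)([CH2:6]C)[S@:5](C)=[O:2]>>CC/[C:8](CC(F)F)=[CH:6]/C.C[S:5][OH:2]`. As drawn, from left to right, this step is a sulfoxide syn elimination.

What stands on each side? The left side holds one molecule, `CC[C:8]([CH2:6]C)(CC(F)F)[S@:5](C)=[O:2]`. The right side holds two: the alkene `C/[CH:6]=[C:8](/CC)CC(F)F` and the small molecule `C[S:5][OH:2]`. In the alkene, C8 bears the ethyl and difluoroethyl groups, and C6 bears the methyl group and one hydrogen; the methyl group of C6 is drawn trans to the ethyl group of C8. In the small molecule, S5 bears a methyl group and O2, and O2 bears the former H6.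

Which bonds change? H6-O2 forms, with H6 passing from C6 to O2. H6-C6 breaks, and C8-S5 breaks. C6-C8 rises to a double bond, and S5-O2 drops to a single bond.

All energies are electronic energies in the gas phase; by reaction energy is meant the difference between the separate, relaxed molecules of the two sides; the geometries come from B3LYP-D3(BJ)/def2-SVP and stay the same at both levels. From B3LYP-D3(BJ)/def2-SVP to ωB97M-V/def2-TZVP this step's reaction energy goes from 9.8 kcal/mol to 14.0 kcal/mol: a shift of +4.2 kcal/mol. Over 121 counted steps of this class, shifts run from +4.6 kcal/mol to +7.3 kcal/mol in eight cases of ten, with a median of +6.0 kcal/mol; this step, not one of those counted, lies under that span. As to a further step of the class, add 6.0 kcal/mol to the value at B3LYP-D3(BJ)/def2-SVP, and the result estimates that step's reaction energy at ωB97M-V/def2-TZVP; 1.4 kcal/mol is the margin, that span's farthest reach from its median; the margin tells how well the one level can stand in for the other in this class, not how accurate either is. Applied to this step, the rule turns 9.8 kcal/mol into 15.8 kcal/mol (plus 6.0 kcal/mol), against 14.0 kcal/mol at ωB97M-V/def2-TZVP, 1.8 kcal/mol away, outside the margin; the rule aside, 4.2 kcal/mol separates the value at B3LYP-D3(BJ)/def2-SVP from the value at ωB97M-V/def2-TZVP.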